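`O=[C:5]1[CH:4]=[C:9](C2CCCC2)[CH2:7]1`

Which of the bonds C5-C7, C5-C4, C9-C7 and C4-C9 are made and which are broken in `O=[C:5]1[CH:4]=[C:9](C2CCCC2)[CH2:7]1>>O=[C:5]=[CH:4][C:9](C1CCCC1)=[CH2:7]`? As drawn, from left to right, this step is an electrocyclic ring opening of a cyclobutenone to a vinylketene.

What is the molecule on the left? It is a four-membered carbon ring that holds a ketone group and one ring double bond, with a cyclopentyl group on that double bond.

What is the molecule on the right? It is an open chain with a ketene unit at one end and a methylene end at the other, and the cyclopentyl group stands on the chain as a branch.

What happens to the four bonds? C5-C7 breaks and the ring opens. C5-C4 rises to a double bond, C9-C7 rises to a double bond, and C4-C9 drops to a single bond.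

Are any atoms newly joined? None are: each bonded pair of the product is already a bonded pair in the reactant.

What sits at the reacting atoms? C5 carries the oxygen, C4 carries one hydrogen, C9 carries the cyclopentyl group, and C7 carries two hydrogens.

By reaction energy is meant the difference between the reactant and the product, each at its lowest located minimum; the geometries come from B3LYP-D3(BJ)/def2-SVP and stay the same at both levels; all energies are electronic energies in the gas phase.

For this step the calculation gives a reaction energy of -2.3 kcal/mol at M06-2X/def2-TZVP and of 0.0 kcal/mol at ωB97M-V/def2-TZVP; the shift is +2.3 kcal/mol.

Among the 919 steps counted for this class, the median shift is +2.5 kcal/mol, with eight of ten between +2.0 kcal/mol and +3.1 kcal/mol; this step is among those counted and lies inside that span.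

As to a further step of the class, the class's rule gives its reaction energy at ωB97M-V/def2-TZVP as the one at M06-2X/def2-TZVP plus 2.5 kcal/mol, usually to within 0.6 kcal/mol, that span's farthest reach from its median; such a margin covers the move from one level to the other and says nothing of the error left at the second.

On this step: -2.3 kcal/mol plus 2.5 kcal/mol gives 0.2 kcal/mol; the calculation at ωB97M-V/def2-TZVP has 0.0 kcal/mol; 0.2 kcal/mol apart, inside the margin.

How often such an estimate holds was counted on some computed cases of the class; for further cases it may hold less often.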